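Notes to self on this step: `O(c1c(OC)cc2c(nc(N3C[CH2:1][N:8](CC3)CC)nc2N)c1)C.[N:9]1([O:5])C(c2ccccc2C1=O)=O>>c1c2c(cc(OC)c1OC)c(nc(N1C[CH:1][N:8](CC)CC1)n2)N.c1cc2c(cc1)C([N:9]([OH:5])C2=O)=O`.

At first sight the forecaster pictured the oxygen-centred radical of the phthalimide oxyl removing H1 from the ring carbon C1 next to the ethyl-bearing nitrogen N8. The forecaster had the drawings, the bonds that change, the method and the questions, and no number.

The forecaster reasoned that the lone pair on N8 could overlap with the breaking carbon-hydrogen bond and weaken it. The same overlap should also stabilise the radical developing at C1. The forecaster judged N8 the better donor of the two piperazine nitrogens because the other one should have its lone pair drawn into the electron-poor quinazoline ring. The forecaster argued that the oxygen-hydrogen bond of the hydroxy imide would be only moderately strong because the oxyl radical should itself be stabilised. The two bond strengths should then nearly match, and the step should be about thermoneutral or slightly uphill.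

The forecaster also expected charge transfer from the electron-rich amine toward the electron-poor oxyl at the saddle point, with the two imide carbonyl groups helping to accept it. That should bring the barrier below what a simple alkane carbon would show. Against that, the forecaster thought that contact between the aromatic surfaces of the partners might be partly lost at the transfer geometry. The ring would also have to align the breaking bond with the lone pair on N8. The forecaster guessed a barrier from these opposing effects. With the step near thermoneutral, the transition state should be nearly central and lean a little late, and the forecaster guessed a length for C1-H1 and another for H1-O5 from that.

The drawing shows a hydrogen atom transfer to the phthalimide N-oxyl radical.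

The source of both geometries and energies is OrbMol v2 (a neural network potential). The potential imitates ωB97M-V with def2-TZVPD. A small network taught on like steps at the potential's target DFT level corrected the electronic energies.

Numbers mean gas-phase electronic energy, measured from the two partners' complex.

How high is the step? The climb comes out as a barrier of 14.5 kcal/mol. The blind forecast of 9.0 kcal/mol for the barrier turned out 5.5 kcal/mol too low. The barrier is counted from one conformer and arrangement of the partners, and a lower one is not ruled out.

Now the geometry, one picture beside the other. Around N8 the optimised structures have N8-C1 of length 1.45 Å at the reactant end, N8-C1 measuring 1.39 Å in the transition structure and N8-C1 measuring 1.37 Å in the path's last minimum. On the oxyl side they have an N9-O5 length of 1.25 Å at the path's reactant end, N9-O5 measuring 1.31 Å at the saddle and N9-O5 measuring 1.36 Å at the path's end.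

What about the breaking bond? The calculation gives C1-H1 of length 1.09 Å in the path's first minimum, then C1-H1 measuring 1.21 Å in the transition state. The forecast of 1.29 Å for C1-H1 was 0.08 Å too long.

That leaves the forming bond. The product carries H1-O5 measuring 0.99 Å in the path's last minimum, and the saddle point carries H1-O5 of length 1.45 Å at the transition state. The guess of 1.22 Å for H1-O5 ended up 0.23 Å too short. Zero-point energy is not part of the electronic energies, and a hydrogen moves in this step. The saddle point lies below the separated partners.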